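`C[C:9](=O)[C@:6]1(C)[CH:4]=[CH:7][C:8](c2ccc(Cl)cc2)=[CH:2]1`

An acetyl group and a methyl group share one ring carbon, C6, in the reaction as drawn: `C[C:9](=O)[C@:6]1(C)[CH:4]=[CH:7][C:8](c2ccc(Cl)cc2)=[CH:2]1>>C[C:9](=O)[C@H:4]1[C:6](C)=[CH:2][C:8](c2ccc(Cl)cc2)=[CH:7]1`. The step drawn here, read from left to right, is a [1,5]-sigmatropic shift of an acyl group around a cyclopentadiene ring.

What does the reactant hold? Its ring has five carbon atoms and two double bonds. C6 is the one saturated ring carbon and carries no hydrogen: its four bonds go to the acetyl carbon C9, to the methyl carbon, and to the ring neighbours C4 and C2. The four groups on C6 differ, so C6 is a stereocentre.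

Where do the double bonds lie? One joins C4 and C7, the other joins C8 and C2, and a single bond links C7 to C8. C4, C7 and C2 each bear one hydrogen. C8 bears a para-chlorophenyl group, and its chlorine stands outside the bonds that change.

What happens at the acetyl group? C9-C6 breaks and C9-C4 forms, in the same step. C9 keeps its oxygen and its methyl group. C4 is a direct neighbour of C6 in the ring, so the acetyl group ends on the adjacent carbon.

What happens in the ring? C6-C2 rises to a double bond, and C7-C8 rises to a double bond. C4-C7 drops to a single bond, and C8-C2 drops to a single bond.

What is new in the product, `C[C:9](=O)[C@@H:4]1[CH:7]=[C:8](c2ccc(Cl)cc2)[CH:2]=[C:6]1C`? C4 is now the saturated ring carbon and the stereocentre, bearing the acetyl group and a hydrogen. C6 bears the methyl group as its one substituent.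

B3LYP-D3(BJ)/def2-SVP, gas phase, for energies, geometries and harmonic frequencies alike; in this class one molecule passes through the saddle point, and both barriers count from the reactant at its lowest located minimum. The energy that vibrations keep at absolute zero, the zero-point energy, differs between starting point and saddle point: that difference is added. A correction of -0.9 kcal/mol leads from 18.8 kcal/mol in electronic energy to 17.9 kcal/mol with zero-point energy. In the 145 reactions counted for this class the median correction is -1.0 kcal/mol, four in five from -1.5 kcal/mol to -0.8 kcal/mol. Among these reactions a correction of -1.0 kcal/mol brought the electronic barrier to the one with zero-point energy, within a margin of 0.5 kcal/mol, in at least four cases in five. For this reaction the median correction gives 17.8 kcal/mol, the computed barrier 17.9 kcal/mol: a gap of 0.1 kcal/mol, inside the margin.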